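`CC(C)(C)[C:6]1=[CH:3][C@@H:9](C)[C:2](=[O:5])[CH2:7]1>>CC(C)(C)[C:6](/[CH:3]=[CH:9]/C)=[CH2:7].[C-:2]#[O+:5]`

`C[C@@H:9]1[CH:3]=[C:6](C(F)(F)F)[CH2:7][C:2]1=[O:5]>>C/[CH:9]=[CH:3]/[C:6](C(F)(F)F)=[CH2:7].[C-:2]#[O+:5]`

Each of the two reactions drawn here, read from left to right, is a cheletropic loss of carbon monoxide from a cyclic ketone to a diene.

Same in the tert-butyl member and the trifluoromethyl member: a five-membered carbon ring running C2, C7, C6, C3, C9 and back to C2. C2 is the ketone carbon and carries O5. C7 is a methylene. C3 and C6 share the ring's double bond. C9 bears a methyl group and a hydrogen, and it is a stereocentre. In both reactions C9-C2 and C7-C2 break, and that takes C2 and O5 out of the ring as carbon monoxide. C2-O5 is double in the ketone and triple in that product. No new bond joins atoms that were apart. The remaining ring atoms make an open chain of four carbons: C9-C3 rises to a double bond, C3-C6 drops to a single bond, and C6-C7 rises to a double bond. The one change is the group on C6: tert-butyl in one member, trifluoromethyl in the other. C6 keeps its three neighbours. It stands next to C7, which loses its bond to C2, and two bonds from C9, which loses the other one. The products are carbon monoxide and a diene with a methylene end at C7 and the methyl group on C9 at the far end.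

Both media are asked on one set of geometries, optimised in the gas phase; the two barriers have one kind of zero: the reactant at its lowest located minimum; which barrier is the lower is said only for gaps over 1.0 kcal/mol; every barrier below is an electronic energy at B3LYP-D3(BJ)/def2-SVP.

In the gas phase one finds a barrier of 53.5 kcal/mol for the tert-butyl member and of 51.5 kcal/mol for the trifluoromethyl member; the trifluoromethyl member's is the lower by 2.0 kcal/mol.

In a conductor-like polarizable continuum model of toluene the calculation gives 54.6 kcal/mol for the tert-butyl member and 52.5 kcal/mol for the trifluoromethyl member, a gap of 2.1 kcal/mol with the trifluoromethyl member as the lower.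

Between the gas phase and the conductor-like model of toluene the two barriers move by +1.1 kcal/mol (the tert-butyl member) and +1.0 kcal/mol (the trifluoromethyl member); the trifluoromethyl member's barrier less the tert-butyl member's makes a gap of -2.0 kcal/mol before the change and of -2.1 kcal/mol after, a move of 0.1 kcal/mol.

For the 320 pairs counted in this class, which 264 reactions make up, 1.1 kcal/mol is the median size of a barrier's move and 0.1 kcal/mol that of a gap's; eight of ten gaps move by 0.3 kcal/mol or less; of the 131 pairs whose gap is called in the gas phase, the order is kept in the conductor-like model of toluene by 122, turned round by none and too close to call for 9; this pair is one of those counted.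

When a further pair of the class is taken up, carry the gap over from the gas phase to the conductor-like model of toluene unchanged and allow 0.3 kcal/mol, which covers eight cases of ten; against a gap's 0.1 kcal/mol, a barrier's own median move is 1.1 kcal/mol: twice as much or more; these numbers leave aside how near the continuum model comes to the truth.

This pair's own move of the gap, 0.1 kcal/mol, lies within the 0.3 kcal/mol of eight in ten; the trifluoromethyl member has the lower barrier in the gas phase and in the conductor-like model of toluene alike: the order holds.

How often such an estimate holds was counted on some computed cases of the class; for further cases it may hold less often.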